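I look at the drawn structures. The diene `C/[CH:6]=[CH:5]/[CH:2]=[CH:7]/OC(C)=O` carries an acetoxy group on C7 and a methyl group on C6. The alkene partner `[CH2:8]=[CH:1]C(N)=O` carries a primary amide group on C1, and C8 is a bare methylene end. I commit to the bond changes. C6-C1 forms. C7-C8 forms. C5-C2 rises to a double bond, and C6-C5, C2-C7 and C1-C8 drop to single bonds. A six-membered carbocycle results, `CC(=O)O[C@@H]1C=C[C@H](C)[C@H](C(N)=O)C1`.

What would one expect before any number? The forecaster reasoned that the acetoxy oxygen pushes the filled diene orbital up, and that the amide pulls the empty alkene orbital down. It reasoned that this pairing should ease the climb relative to an unsubstituted pair. The methyl group on C6 was expected to get in the way somewhat. For the reaction energy, the forecaster argued that trading two pi bonds for two sigma bonds should release much energy, and that lost conjugation on both partners should trim it.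

Now I need a convention: energies are given in electronic energy at ωB97M-V/def2-TZVP//B3LYP-D3(BJ)/def2-SVP in the gas phase, unless something else is named, and a barrier is counted from the separated molecules. The saddle point then stands at a barrier in electronic energy above the separated molecules at ωB97M-V/def2-TZVP//B3LYP-D3(BJ)/def2-SVP in the gas phase that comes to 15.9 kcal/mol. On this climb, the blind forecast of 18.0 kcal/mol for the barrier in electronic energy above the separated molecules at ωB97M-V/def2-TZVP//B3LYP-D3(BJ)/def2-SVP in the gas phase came out 2.1 kcal/mol too high. For the ring closure as a whole I get a reaction energy of -44.5 kcal/mol in electronic energy between the separate, relaxed molecules of the two sides at ωB97M-V/def2-TZVP//B3LYP-D3(BJ)/def2-SVP in the gas phase. The blind forecast of -38.0 kcal/mol for the reaction energy in electronic energy between the separate, relaxed molecules of the two sides at ωB97M-V/def2-TZVP//B3LYP-D3(BJ)/def2-SVP in the gas phase came out 6.5 kcal/mol too high.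

Next I change the kind of energy, one step at a time. Going from electronic energy to electronic energy with zero-point energy at B3LYP-D3(BJ)/def2-SVP in the gas phase raises the barrier, counted from the separated molecules, by 2.0 kcal/mol. Going from electronic energy to enthalpy at B3LYP-D3(BJ)/def2-SVP in the gas phase moves the barrier, counted from the separated molecules, by 1.0 kcal/mol, which counts as about the same. The free energy of activation is the free energy of the transition state minus that of the starting point, thermal and entropic terms included. With the harmonic treatment the computation yields a barrier in free energy (harmonic, 1 atm) above the separated molecules at ωB97M-V/def2-TZVP//B3LYP-D3(BJ)/def2-SVP in the gas phase that comes to 32.1 kcal/mol. I switch the standard state and find a barrier in free energy (harmonic, 1 M) above the separated molecules at ωB97M-V/def2-TZVP//B3LYP-D3(BJ)/def2-SVP in the gas phase that comes to 30.2 kcal/mol. With the low modes treated after Grimme, I have a barrier in free energy (low modes after Grimme, 1 M) above the separated molecules at ωB97M-V/def2-TZVP//B3LYP-D3(BJ)/def2-SVP in the gas phase that comes to 30.5 kcal/mol.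

Last question: from where do I count? The two partners can form a complex, and that is another zero. From there the same saddle point has a barrier in electronic energy above the complex of the two partners at ωB97M-V/def2-TZVP//B3LYP-D3(BJ)/def2-SVP in the gas phase that comes to 17.5 kcal/mol. In free energy I read a barrier in free energy (harmonic, 1 M) above the complex of the two partners at ωB97M-V/def2-TZVP//B3LYP-D3(BJ)/def2-SVP in the gas phase that comes to 22.3 kcal/mol. At the geometry level, counted from the complex of the two partners the barrier in electronic energy at B3LYP-D3(BJ)/def2-SVP in the gas phase is 4.2 kcal/mol higher than counted from the separated molecules. Keep basis-set superposition in mind: with a double-zeta basis, partners that sit close use each other's basis functions, so the complex and the saddle point both come out a few kcal/mol too low relative to the separated molecules.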